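`O=C(c1ccnn1C)Nc1n[c:3]([NH2:7])[c:10]([cH:8]c1)-[c:1]1[cH:5]cc(F)c[c:2]1[Cl:6]`

The bond C1-C10 is the part that moves in this molecule, the link between a benzene ring bearing chlorine and fluorine and a pyridine ring bearing an amino group and, further round the ring, an amide: `O=C(c1ccnn1C)Nc1n[c:3]([NH2:7])[c:10]([cH:8]c1)-[c:1]1[cH:5]cc(F)c[c:2]1[Cl:6]`. No bond forms or breaks: this is a biaryl-type turn through the plane. Around C1-C10, C3 bears an amino group, C8 bears a hydrogen, C2 bears a chlorine and C5 bears a hydrogen. OrbMol v2 (a neural network potential) gave energies and structures. In the flat form C2 lines up with C8, and C5 with C3. A second flat form, C2 beside C3, was left out.

The forecaster read the drawing as a biaryl with one large group beside the bond on each ring, chlorine on C2 and the amino group on C3, and only hydrogens on C5 and C8. That pattern suggested a resting shape strongly twisted yet short of a right angle, held off it by a small remaining conjugation between the rings and perhaps by a weak contact between H7 and the chlorine. The passage, the forecaster reasoned, ran through the better of the flat forms, the one in which chlorine avoided the amino group, yet it still carried two clashes at once, chlorine against H8 and H5 against the amino group. Chlorine against hydrogen was judged the more serious, costing about what a biaryl with one ortho chlorine pays, while the amino contact drew a smaller penalty, as nitrogen was small and the group could pyramidalise and turn its hydrogens away. Angle opening at C1 and C10 and some bending out of the plane were counted on to relieve part of the strain, and regained conjugation to return a little energy. Fluorine and the remote amide were set aside as almost irrelevant. On these grounds the forecaster committed to a moderate barrier.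

The potential was trained to match ωB97M-V with def2-TZVPD. The geometry comes first. The twist about C1-C10 is about 65° at the outset, 7° at the top and about 75° at the finish. The guess for the twist at the start, 62°, lay about 3° too narrow. At the top the torsion angle C2-C1-C10-C3 comes to 173°. The two edges of the passage can then be read in turn. On the edge where C2 faces C8, the closest contact at the top is Cl6···H8 at 2.26 Å, and where C5 passes C3, the nearest approach is H5···H7 at 1.82 Å. The junction between the rings deserves its own look. At the top the angle C1-C10-C3 comes to 125°; it is 121° at the outset and 121° at the finish, and at the top C1-C10 measures 1.50 Å; it is 1.48 Å at the outset and 1.49 Å at the finish.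

Barriers start from the starting minimum, in gas-phase electronic energy. The passage crosses a saddle point 16.6 kcal/mol above the start. The barrier rests on a single starting conformer. The forecast can now be set against this value. The guess for the barrier, 6.5 kcal/mol, turned out 10.1 kcal/mol too low. The end lies at 0.1 kcal/mol against the start, which counts as level.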